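The reaction as drawn is `CC(C)[C:3]#[CH:8].Cl[B:4](Cl)[Cl:5]>>CC(C)/[C:3](=[CH:8]/[Cl:5])[B:4](Cl)Cl`.

The forecaster thought first of boron as the electrophile. It reasoned that the electrons of the triple bond should flow toward B4 from the start.

As drawn, from left to right, this step is a haloboration of an alkyne, boron and the halogen adding to one side over four centres.

Partner A is `[CH:8]#[C:3]C(C)C`, which bears C3 and C8, and partner B is `Cl[B:4](Cl)[Cl:5]`, which bears B4 and Cl5. C3 bears the isopropyl group, and C8 is the terminal carbon with its hydrogen. B4 carries three chlorines, and Cl5 is the one that moves to C8. Two new bonds form, C3-B4 and C8-Cl5, and B4-Cl5 breaks.

How high should the barrier be? The forecaster reasoned that positive charge would gather on C8 at the primary vinylic end. It reasoned that the isopropyl group on C3 could not stabilise that charge. The forecaster judged that this placement would make the transition state costly. Delivery of chloride from boron within the cycle should keep the event concerted and should avoid a free ion pair. The forecaster argued that the strong Lewis acidity of the trichloride and this cyclic delivery would hold the barrier down, and that the charge placement would lift it above the easiest route.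

What should the changing bonds look like at the saddle point? The forecaster pictured B4-Cl5 as stretched but unbroken. It reasoned that boron on its way to four neighbours could hold the leaving chloride loosely. It expected C8-Cl5 to be still long because chloride should arrive after the attack of boron. The forecaster judged the saddle point central, with C3-B4 partly formed, B4-Cl5 partly cleaved and C8-Cl5 only beginning.

What does it take to bring the two partners to the shape they have at the transition state? Barriers are counted from the complex of the two partners; unless something else is named they are given in free energy (low modes after Grimme, 1 M), in the gas phase, at ωB97M-V/def2-TZVP//B3LYP-D3(BJ)/def2-SVP. The electronic distortion energy of partner A at B3LYP-D3(BJ)/def2-SVP in the gas phase, 16.8 kcal/mol, is smaller than that of partner B, 30.1 kcal/mol. The 16.8 kcal/mol of electronic energy to distort partner A, the 30.1 kcal/mol of electronic energy to distort partner B and the electronic interaction energy of -34.1 kcal/mol between them add up to the barrier of 12.8 kcal/mol in electronic energy above the separated molecules at B3LYP-D3(BJ)/def2-SVP in the gas phase.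

How high is the climb from the complex? The calculation gives a barrier in free energy (low modes after Grimme, 1 M) above the complex of the two partners at ωB97M-V/def2-TZVP//B3LYP-D3(BJ)/def2-SVP in the gas phase that comes to 23.3 kcal/mol. The blind forecast of 19.0 kcal/mol for the barrier in free energy (low modes after Grimme, 1 M) above the complex of the two partners at ωB97M-V/def2-TZVP//B3LYP-D3(BJ)/def2-SVP in the gas phase lies 4.3 kcal/mol under the calculated value.

Now the transition state itself, bond by bond. The new carbon-chlorine bond ends up as C8-Cl5 measuring 1.75 Å at the product end of the path, and on the way there the optimised structure has C8-Cl5 measuring 2.38 Å at the transition state. The forecast of 2.45 Å for C8-Cl5 is 0.07 Å longer than the calculated value and counts as a hit.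

The boron-chlorine bond appears as B4-Cl5 measuring 1.75 Å at the reactant end of the path, and the saddle region of the path has B4-Cl5 measuring 1.95 Å at the transition state. The forecast of 2.15 Å for B4-Cl5 is 0.20 Å longer than the calculated value.

One question remains: the look of the transition state as a whole. Charges are IAO charges and bond orders are Wiberg bond orders in the IAO basis, at B3LYP-D3(BJ)/def2-SVP. For the bond to boron, C3-B4 has covered 69% of the way to its product bond order at the transition state. On the chlorine side, C8-Cl5 has covered 30% of the way to its product bond order, and B4-Cl5 has covered 36% of the way to its product bond order. On average the three forming and breaking bonds stand at 45% of their change in bond order. The blind forecast that the transition state would be central holds: the saddle point is central.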